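`O=CC/[C:1]([CH2:6]C=O)=[O+:8]/[O-:7]`

Two methylene groups sit on C1, the carbon of the carbonyl oxide in `O=CC/[C:1]([CH2:6]C=O)=[O+:8]/[O-:7]`, and each of them carries a formyl group. C1 is double-bonded to O8, which bears the formal positive charge, and O8 is bonded to O7, which bears the formal negative charge. Of the two methylene carbons, C6 is the labelled one, bearing H6, a second hydrogen and its formyl group. On the other side of the arrow stands `O=CC/[C:1](=[CH:6]/C=O)[O:8][OH:7]`. The step drawn here, read from left to right, is a 1,4-shift of a hydrogen from the syn alkyl group of a carbonyl oxide to its end oxygen. The H6-C6 bond breaks and the H6-O7 bond forms. C6-C1 rises to a double bond and C1-O8 drops to a single bond. The product has a hydroperoxide group on C1, with O7 bearing the former H6 and neither oxygen charged, and a carbon-carbon double bond to C6, which now bears one hydrogen beside its formyl group. One level throughout, B3LYP-D3(BJ)/def2-SVP, geometries and harmonic frequencies included; 298.15 K, an ideal gas at 1 atm; in this class one molecule passes through the saddle point; each barrier is taken from the reactant at its lowest located minimum. Zero-point energy, thermal enthalpy and entropy all change on the way up; the first two changes, and minus the temperature times the third, make the electronic barrier a free energy of activation. This step's barrier: 14.6 kcal/mol in electronic energy, 12.1 kcal/mol in free energy; the correction is -2.5 kcal/mol. In the 52 steps counted for this class the median correction is -2.5 kcal/mol, four in five from -3.5 kcal/mol to -2.1 kcal/mol; this step's correction lies inside that range. The rule to carry over: electronic barrier less 2.5 kcal/mol gives the barrier in free energy, within 1.0 kcal/mol for at least four in five counted steps. For this step the median correction gives 12.1 kcal/mol, the computed barrier 12.1 kcal/mol: a gap of 0.0 kcal/mol, inside the margin.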